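What does it cost a ring nitrogen of the substrate to take the methylene carbon of the allyl bromide away from its bromine? The reaction as drawn is `c1[nH]nc(Nc2c(-c3cc(NC)nc(n3)C)n3c(ccc[n:4]3)n2)c1.C=C[CH2:9][Br:7]>>c1c(nc(C)nc1NC)-c1n2c(ccc[n+:4]2[CH2:9]C=C)nc1Nc1n[nH]cc1.[Br-:7]`.

What happens here is a displacement of halide from an alkyl halide by the ring nitrogen of a pyridine-type heteroarene.

One bond forms, N4-C9, and one breaks, C9-Br7. N4 stands in a six-membered ring fused to a five-membered ring, and it is bonded to one ring carbon and to the nitrogen at the ring fusion. That fusion nitrogen also binds the carbon carrying the pyrimidine ring, and the neighbouring carbon of the five-membered ring carries the pyrazolylamino group. C9 is bonded to Br7 and to the vinyl group. In the product N4 carries a formal positive charge, and bromide stands apart as an anion.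

What has to be known about the two bonds? Begin with the one that breaks: the calculation gives a C9-Br7 length of 1.96 Å at the reactant end of the path. For the one that forms, the reference is N4-C9 at 1.48 Å at the end of the path. What lies between these two pictures? The optimised structure has N4-C9 measuring 1.87 Å and C9-Br7 at 2.66 Å at the saddle. Are N4 and Br7 on opposite sides of C9? The saddle point has N4-C9-Br7 at 168° at the saddle point.

Can lengths of two different kinds of bond be compared at all? A sceptic asks for a second measure. Here, charges and Wiberg bond orders were taken from GFN2-xTB. The computed structure has N4-C9 with a bond order of 0.48 at the saddle point and C9-Br7 with a bond order of 0.35. Which partner gives electrons? In the calculation, the substrate has given up charge at the saddle point, and the allyl bromide has taken up charge at the saddle point.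

That leaves the price asked for at the outset.

The origin of structures and energies is the neural network potential OrbMol v2.

For the energy, numbers mean gas-phase electronic energy, counted from the separate molecules, if nothing else is said. The step as drawn has a barrier of 39.1 kcal/mol. The path started from a single initial conformer. The potential was built to copy ωB97M-V with def2-TZVPD.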